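Begin with what stays the same on both sides of the step: every bond, every ring and every label. Start and end are drawn alike, and only the arrangement in space changes. Here is `C[C:2](=[O:1])[NH:5][c:3]1c2c(-c3ccccc3)c(-c3ccccc3)nnc2n[nH:6]1`, molecule A. Its amide nitrogen N5 carries the acetyl carbon C2, the hydrogen H5 and the ring carbon C3. That carbon belongs to a pyrazole ring fused to a pyridazine ring, and the pyridazine ring bears a pair of phenyl groups. Here is `Clc1cc(COc2cccc3cnccc23)c(Cl)[c:14]([NH:10][C:13]([CH3:9])=[O:12])[cH:11]1`, molecule B. Its amide nitrogen N10 carries the acetyl carbon C13, the hydrogen H10 and the ring carbon C14 of a benzene ring. That benzene ring holds a pair of chlorine atoms and a methylene ether arm leading to an isoquinoline. A neural network potential named OrbMol v2 provided both geometries and energies. You are looking at the same fragment twice: an acetyl group on a nitrogen that also holds a hydrogen and an aromatic ring. Each shows a rotation about the carbon-nitrogen bond of an N-aryl amide. What differs at the moving part? The neighbours of the ring carbon do. In molecule A, C3 has the ring nitrogen N6 beside it, and N6 carries the hydrogen H6. In molecule B, C14 has a chlorine-bearing carbon on its flank, with C11 and its hydrogen opposite.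

Take molecule A now. What trades places? C3 and H5 of molecule A trade places: C3 is on the side of O1 before the turn, H5 after the turn. Read the torsions next. The torsion angle O1-C2-N5-H5 of molecule A moves from about 180° through 62° at the transition state to about 10°. Before the turn the torsion angle O1-C2-N5-C3 of molecule A is about 0°, at the saddle point -64°, after the turn about 165°. What does the top look like? At the saddle point both groups on N5 of molecule A lean toward O1, one on each face of the carbonyl plane. Now look at the nitrogen and its bonds. C2-N5 of molecule A reads 1.45 Å at the saddle, against 1.37 Å before the turn and 1.39 Å after the turn. The angle sum at N5 of molecule A moves from 360° through about 335° at the transition state to 355°. C2-O1 of molecule A moves from 1.22 Å through 1.20 Å at the saddle point to 1.21 Å. And what becomes of the ring hydrogen? The contact H6···O1 of molecule A goes from 2.1 Å before the turn to 2.3 Å at the saddle and to 4.4 Å after the turn. Does anything else move? N5-C3 of molecule A turns as well on the way. The twist about N5-C3 (zero when flat) of molecule A goes from about 0° before the turn to about 40° at the saddle point and to about 85° after the turn. Now for the price. Barriers start from the starting form, in gas-phase electronic energy. Your ledger opens with a climb of 21.1 kcal/mol to the saddle point for molecule A. Each barrier comes from one starting conformer only. The second minimum of molecule A sits 6.2 kcal/mol above the first. The profile also holds a barrier of 14.9 kcal/mol for the way back of molecule A. Each molecule has a single located saddle point here, and others may exist.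

Molecule B runs the same course, and you can read it in the same order. Who trades places here? Before the turn C14 of molecule B stands on the side of O12, and after the turn H10 does. The torsion angle O12-C13-N10-H10 of molecule B reads 69° in the transition structure, against about 180° before the turn and about 10° after the turn. The torsion angle O12-C13-N10-C14 of molecule B moves from about 0° through -65° at the transition state to about 180°. At the transition state both groups on N10 of molecule B lean toward O12, one on each face of the carbonyl plane. C13-N10 of molecule B goes from 1.38 Å before the turn to 1.45 Å at the saddle point and to 1.38 Å after the turn. The total of the bond angles around N10 of molecule B moves from 360° through about 345° at the saddle to 359°. C13-O12 of molecule B reads 1.20 Å at the saddle, against 1.21 Å before the turn and 1.21 Å after the turn. Which part beyond the amide joins in? The group joined through N10-C14 of molecule B turns as well. The twist about N10-C14 (zero when flat) of molecule B moves from about 0° through about 25° at the transition state to about 50°. On the same scale, this profile carries a 15.2 kcal/mol barrier for molecule B. The second minimum of molecule B sits 3.4 kcal/mol above the first. Add 11.8 kcal/mol for the reverse step of molecule B to your ledger. OrbMol v2 imitates ωB97M-V/def2-TZVPD. Now set the drawings side by side and hold the amide fragment in view. Molecule B passes over a barrier 5.9 kcal/mol lower than that of molecule A. Remember what you read at the start: phenyl groups and a pyridazine ring in molecule A, chlorine atoms and an isoquinoline arm in molecule B. The molecules differ in more than the groups next to the axis.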